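A: The forecaster looked at one drawing: `C[C@H:7]1[C:5](c2cccc(C#N)c2)=[CH:6][CH2:2][S:8]1(=O)=O>>C/[CH:7]=[C:5](/c1cccc(C#N)c1)[CH:6]=[CH2:2].O=[S:8]=O`. It thought of a single event, with C7-S8 and C2-S8 cleaving as the sulfur would leave with its two oxygens.

B: As drawn, from left to right, this step is a cheletropic loss of sulfur dioxide from a 3-sulfolene to a diene. Read me the ring as drawn.

A: It has five atoms: S8, C7, C5, C6 and C2. C7 carries a methyl group and one hydrogen, and C2 is a methylene. C5 carries an aryl ring with a cyano group in the meta position. C5 and C6 share the ring's double bond. On the right of the arrow, S8 has left with both oxygens, C7-C5 rises to a double bond, C6-C2 rises to a double bond, and C5-C6 drops to a single bond.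

B: What price did the forecaster put on all that, in words?

A: It reasoned that the step would be electronically costly. Two strong bonds would be loosened before the conjugation of the diene was gained.

B: Would anything on the ring help?

A: The aryl group on C5 should conjugate with the emerging diene and stabilize the partly delocalized transition state. The forecaster expected that to lower the barrier against the unsubstituted parent. The methyl group on C7 should help a little as well.

B: Which bond did it think would stretch further?

A: It expected the secondary carbon C7 to hold the weaker bond to sulfur, and it expected that bond to stretch further at the transition state. The plain methylene at C2 should keep its bond to sulfur less extended.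

B: And the look of the saddle point as a whole?

A: The forecaster pictured the diene only partly formed there. It concluded that the saddle point should sit midway along the coordinate.

B: Then to the calculation. How high is the step?

A: One convention first: barriers are counted from the minimum at the reactant end of the path; unless something else is named they are given in electronic energy, in the gas phase, at ωB97M-V/def2-TZVP//B3LYP-D3(BJ)/def2-SVP. The calculation arrives at a 36.9 kcal/mol barrier in electronic energy above the minimum at the reactant end of the path at ωB97M-V/def2-TZVP//B3LYP-D3(BJ)/def2-SVP in the gas phase. The blind forecast of 30.0 kcal/mol for the barrier in electronic energy above the minimum at the reactant end of the path at ωB97M-V/def2-TZVP//B3LYP-D3(BJ)/def2-SVP in the gas phase was 6.9 kcal/mol too low.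

B: And how do the two ends of the path compare?

A: That comparison comes out as a 14.4 kcal/mol reaction energy in electronic energy between the minima at the two ends of the path at ωB97M-V/def2-TZVP//B3LYP-D3(BJ)/def2-SVP in the gas phase.

B: Now the lengths. Start with the bond on the carbon that bears the methyl group.

A: In the optimised structures, C7-S8 at 1.85 Å at the reactant end of the path becomes C7-S8 at 2.24 Å at the transition state. The forecast of 2.50 Å for C7-S8 was 0.26 Å too long.

B: And on the methylene side?

A: There the computed structures have C2-S8 at 1.84 Å at the reactant end of the path, and then C2-S8 at 2.43 Å at the transition state. The forecast of 2.25 Å for C2-S8 was 0.18 Å too short.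

B: Lengths leave the carbon frame open. What do the bonds carry at that point?

A: Here by bond order is meant the Wiberg bond order in the IAO basis, by charge the IAO charge, at B3LYP-D3(BJ)/def2-SVP. The two bonds to sulfur carry a bond order of 0.39 for C7-S8 at the transition state and a bond order of 0.29 for C2-S8. The ring carbons show a bond order of 1.27 for C7-C5, a bond order of 1.43 for C6-C2 and a bond order of 1.44 for C5-C6.

B: What about the charges?

A: On sulfur, S8 with a charge of 1.90 e at the reactant end of the path becomes S8 with a charge of 1.50 e at the transition state. On the substituted carbon, C7 with a charge of -0.28 e at the reactant end of the path becomes C7 with a charge of -0.18 e at the transition state. On the methylene, C2 with a charge of -0.44 e at the reactant end of the path becomes C2 with a charge of -0.31 e at the transition state.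

B: Finally, how far have the two bonds to sulfur come?

A: C7-S8 has made 50% of its change in bond order, and C2-S8 has made 62% of its change in bond order. The two breaking bonds have made 56% of their change in bond order on average. The blind forecast that the transition state would be central holds: the saddle point is central.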